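`c1c(cccc1F)[C@H]1[C:5]([C:7](=[O:3])[NH:6][c:1]2cc(OC)c(c[c:2]2Br)OC)=CNC(C1)=O`

Next to the moving part, C7 carries O3 and the ring carbon C5, while N6 carries H6 and the aryl carbon C1, whose neighbour C2 bears bromine. The molecule is `c1c(cccc1F)[C@H]1[C:5]([C:7](=[O:3])[NH:6][c:1]2cc(OC)c(c[c:2]2Br)OC)=CNC(C1)=O`. C5 belongs to a lactam ring that also holds an enamine nitrogen and a carbon bearing the fluorophenyl group, and the aryl ring on N6 carries methoxy groups. The bond that turns is C7-N6. The motion is a rotation about the bond from carbon to nitrogen of an N-aryl amide. C1 and H6 trade places: C1 is on the side of O3 in the form it leaves, H6 in the form it reaches. The source of energies and coordinates is OrbMol v2 (a neural network potential).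

The forecaster began from the ordinary secondary amide, with the aryl ring lying nearly in the amide plane, H6 leaning toward the ortho bromine and the ortho ring hydrogen touching O3, and judged that these weak contacts and some conjugation of the nitrogen with the ring helped the start. Turning about C7-N6, the forecaster reasoned, broke the overlap of the nitrogen lone pair with the carbonyl, yet the cost seemed lower than for normal amides. The aryl group competed for that lone pair, and the enamine nitrogen of the ring pushed electrons through the C5 double bond into the carbonyl, leaving C7 in less need of donation from N6. Pyramidalisation at the nitrogen was taken to relieve the saddle further. At that saddle C7-N6 was pictured losing its partial double bond and approaching a single bond between a carbonyl carbon and an amine-like nitrogen. The end form was judged the poorer form, since it set the aryl group beside the crowded C5 and the ring bearing the fluorophenyl group, where the bromine forced the aryl ring out of plane at the expense of conjugation and the contact to bromine. Gas-phase dipole effects were counted against it as well.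

The calculation gives its account in energies first. Gas-phase electronic energy is meant, measured from the starting minimum. The step crosses a barrier of 11.8 kcal/mol. The path was followed from one initial conformer. The step ends 4.5 kcal/mol above its start, leaving 7.3 kcal/mol for the reverse step. Against the forecast, the guess for the barrier, 16.0 kcal/mol, turned out 4.2 kcal/mol too high. For end minus start the forecast came to 5.5 kcal/mol, 1.0 kcal/mol too high.

The bond lengths come next. C7-N6 moves from 1.37 Å through 1.45 Å at the saddle point to 1.38 Å. The guess for the axis at the saddle point, 1.44 Å, lay 0.01 Å too short. C7-O3 moves from 1.22 Å through 1.21 Å at the saddle to 1.22 Å. In the form it leaves C7-C5 is 1.49 Å, at the saddle point 1.46 Å, in the form it reaches 1.48 Å. The sum of the three bond angles at N6 moves from 360° through about 340° in the transition state to 356°.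

The torsions complete the picture. At the transition state the dihedral angle O3-C7-N6-H6 comes to 67°; it is about 170° in the form it leaves and about 10° in the form it reaches. At the transition state the torsion O3-C7-N6-C1 comes to -61°; it is about -5° in the form it leaves and about -150° in the form it reaches. At the saddle point both groups on N6 lean toward O3, one on each face of the carbonyl plane. The group joined through C1-N6 turns as well. The departure from flat about C1-N6 runs from about 0° in the form it leaves to about 30° in the transition structure and to about 45° in the form it reaches. The potential imitates ωB97M-V/def2-TZVPD. A turn about C7-C5 comes with the motion. Just one of the two paths over the top was computed.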